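`N#CC[N:7]=[N+:6]=[N-:5].CC(=O)[C:8](C)=[CH2:9]`

The bonds to be made are N7-C9 and N5-C8, and the whole step as drawn is `N#CC[N:7]=[N+:6]=[N-:5].CC(=O)[C:8](C)=[CH2:9]>>CC(=O)[C@:8]1(C)[N:5]=[N:6][N:7](CC#N)[CH2:9]1`. No bond is broken outright: N7-N6 drops to a single bond, and C9-C8 drops to a single bond. N6-N5 is drawn double on both sides of the arrow. One reactant, `N#CC[N:7]=[N+:6]=[N-:5]`, is an organic azide: a chain of three nitrogen atoms, N7, N6 and N5, with the cyanomethyl group on N7, the formal positive charge on N6 and the formal negative charge on N5. The other reactant, `[CH2:9]=[C:8](C)C(C)=O`, is an alkene with two different ends: C8 bears a methyl group and an acetyl group, and C9 is a bare methylene end. The cyano group and the acetyl carbonyl group stand unchanged in the product. That product, `CC(=O)[C@@:8]1(C)[CH2:9][N:7](CC#N)[N:6]=[N:5]1`, is a triazoline, a five-membered ring of C8, N5, N6, N7 and C9. The formal charges of the azide are gone, and N7 now carries three single bonds: to N6, to C9 and to the methylene carbon of the cyanomethyl group. C8 is now a stereocentre bearing the methyl group, the acetyl group, N5 and C9. The methylene end of the alkene is thus bonded to the substituted nitrogen, and the substituted alkene carbon to the terminal nitrogen. At the saddle point the reacting atoms form a ring of five atoms, and the acetyl carbonyl group is s-cis to the reacting C9-C8 double bond. No structure was relaxed in a solvent: each number there rests on single points at the gas-phase geometries and is set against the gas phase; energies are electronic, at B3LYP-D3(BJ)/def2-SVP, the barrier counted from the complex of the two partners; 0.5 kcal/mol or less counts as about the same. The calculation gives this cycloaddition a barrier of 19.1 kcal/mol in the gas phase. In the conductor-like model acetonitrile lowers the barrier by 1.1 kcal/mol and toluene lowers it by 0.5 kcal/mol: the second counts as about the same as in the gas phase. In SMD acetonitrile lowers the barrier by 1.9 kcal/mol and toluene lowers it by 1.4 kcal/mol. The two continuum models part most for toluene: SMD gives a barrier 0.9 kcal/mol lower than the conductor-like model. The charges are IAO charges. The labelled atoms are the azide nitrogens N5, N6 and N7 and the alkene carbons C8 and C9: N7-C9 and N5-C8 form, N7-N6 and C9-C8 drop to single bonds, and N6-N5 is drawn double on both sides. The labelled atoms bear 0.29 e less charge, whatever its sign, at the transition state than at the reactant end of the path. Of every 100 steps computed alike whose labelled atoms bear over 0.10 e less charge, signs aside, at the transition state, acetonitrile in the conductor-like model lowers the barrier in 31, leaves it about the same in 36 and raises it in 33: this step is one of the 31 with the lower barrier; in SMD acetonitrile lowers this step's barrier.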